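Exam question: in the reaction below, which bonds change between which atoms, and how high is the barrier of the step? As drawn in `[H]/N=[C:5](N)\[C:3](C)=[N:9]\N(C)C>>[H]/N=[C:5](N)\[N+:9](N(C)C)=[C-:3]\C`, the carbon C5 bears an imino group and an amino group, and its third neighbour is C3; C3 carries a methyl group and is doubly bonded to N9, and N9 carries a dimethylamino group. The class of this step gathers steps that start from one molecule, drawn from two public data sets and recomputed at one level, in each of which, as here, a carbon-nitrogen bond forms and a carbon-carbon bond breaks. The sorting looks at the changing bonds and at which of them share an atom, at nothing beyond in the molecule; the members hold up to 10 non-hydrogen atoms. The reactant is one neutral open-chain molecule of nine non-hydrogen atoms. C3 stands between C5 and N9, the two atoms that become bonded in the step. Both changing bonds lie between non-hydrogen atoms, and both have C5 as one end: C5-N9 forms and C5-C3 breaks. The step is a shift of C5 from C3 to the adjacent N9. In the product the new bond joins C5 to N9. N9 now bears C5, the dimethylamino group and the double bond to C3, with a formal positive charge. C3 now has two neighbours, N9 and its methyl group, and bears a formal negative charge. Measured from the minimum at the reactant end of the path, the two barriers share one level, B3LYP-D3(BJ)/def2-SVP, which also gave geometries and harmonic frequencies; the gas counts as ideal, 1 atm, 298.15 K; in this class one molecule passes through the saddle point. Three terms lead from the electronic barrier to the free energy of activation: zero-point energy, thermal enthalpy, and minus the temperature times the entropy, each as a change. This step's barrier: 85.1 kcal/mol in electronic energy, 82.1 kcal/mol in free energy; the correction is -3.0 kcal/mol. One molecule keeps its translation and nearly all its rotation: the entropy term alone comes to -0.1 kcal/mol. 250 of this class's steps give a median correction of -2.0 kcal/mol; their middle four fifths span -3.3 kcal/mol to -1.3 kcal/mol; the step told here lies inside that range. An estimate for a further step of the class: its electronic barrier with 2.0 kcal/mol taken off, give or take 1.3 kcal/mol; at least four counted steps in five bear that out. Tried on this step: 85.1 kcal/mol with 2.0 kcal/mol taken off comes to 83.1 kcal/mol; the calculation gives 82.1 kcal/mol: 1.0 kcal/mol off, inside the margin.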